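`c1ccc([N+:3](=[CH2:4])[O-:6])cc1.CO[C:9]#[CH:1]`

What changes in this ring-forming step when the group on N3 is phenyl in one reaction and ethyl in the other?

The single change is that group on N3, and everything else stays the same. The phenyl member starts from `C=[N+]([O-])c1ccccc1`, the ethyl member from `C=[N+]([O-])CC`, and both meet the same alkyne, `C#COC`. The labelled reactions let you follow each atom: `c1ccc([N+:3](=[CH2:4])[O-:6])cc1.CO[C:9]#[CH:1]>>CO[C:9]1=[CH:1][O:6][N:3](c2ccccc2)[CH2:4]1` for the phenyl member and `CC[N+:3](=[CH2:4])[O-:6].CO[C:9]#[CH:1]>>CC[N:3]1[CH2:4][C:9](OC)=[CH:1][O:6]1` for the ethyl member.

Now read the structures. In each starting molecule N3 carries a formal positive charge, O6 a formal negative charge, and N3 is double-bonded to the methylene carbon C4. The alkyne brings C9, which bears the methoxy group, and C1, which bears a hydrogen. Two bonds form, C4-C9 and O6-C1, and C4-N3 drops to a single bond. The product has a ring of five atoms, N3, C4, C9, C1 and O6, with a double bond between C9 and C1.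

Where does the group sit relative to all this? It stands on N3, an atom that gains no new bond and loses none as drawn. N3 is bonded directly to C4 and to O6, and those are the two atoms that take up the new bonds. The change therefore sits next to both reacting ends, and the bond from N3 to the group itself stays in place.

Three questions arise. How high is the barrier in each member? What do C4-C9 and O6-C1 look like at each transition state? Where does each reaction end?

Energies are given in electronic energy at ωB97M-V/def2-TZVP//B3LYP-D3(BJ)/def2-SVP in the gas phase, unless something else is named, and a barrier is counted from the separated molecules. Put the two structures side by side and from the ethyl member to the phenyl member the barrier in electronic energy above the separated molecules at ωB97M-V/def2-TZVP//B3LYP-D3(BJ)/def2-SVP in the gas phase goes down by 3.3 kcal/mol, from 14.1 kcal/mol to 10.8 kcal/mol.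

Next come the transition states, with a ring of five reacting atoms in each member. The bond orders are of Wiberg's kind, in the IAO basis and the charges are IAO charges, at B3LYP-D3(BJ)/def2-SVP. In the calculation, the transition state is early in both members. The atoms next to N3 are the place to look, C4 and O6, then C9 and C1, and with them the two forming bonds C4-C9 and O6-C1. How far have those bonds come in each member, how is the charge spread over the four atoms, and how evenly do the two bonds change? Here the two members are about the same in the mean share of their change in bond order that the two forming bonds have made, the charge on C4, the charge on O6, the charge on C9, the charge on C1 and the synchronicity, all at the transition state.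

Where does each step end? Both members end in a ring of five atoms, the phenyl member in `COC1=CON(c2ccccc2)C1` and the ethyl member in `CCN1CC(OC)=CO1`. Between those ends and the starting molecules, the reaction energy in electronic energy between the separate, relaxed molecules of the two sides at ωB97M-V/def2-TZVP//B3LYP-D3(BJ)/def2-SVP in the gas phase for the phenyl member, -57.4 kcal/mol, is lower than that for the ethyl member, -54.6 kcal/mol.

A final look goes to the two barriers. The barrier in electronic energy above the separated molecules at B3LYP-D3(BJ)/def2-SVP in the gas phase for the ethyl member, 8.9 kcal/mol, is higher than that for the phenyl member, 5.7 kcal/mol.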